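`Fc1ccc([C:2]#[N+:8][O-:5])cc1.FC(F)(F)[C:4]#[CH:3]>>Fc1ccc(-[c:2]2[n:8][o:5][c:4](C(F)(F)F)[cH:3]2)cc1`

`Fc1ccc([C:2]#[N+:8][O-:5])cc1.OC[C:4]#[CH:3]>>OC[c:4]1[o:5][n:8][c:2](-c2ccc(F)cc2)[cH:3]1`

As drawn, from left to right, either reaction is a 1,3-dipolar cycloaddition of a nitrile oxide to an alkyne.

The trifluoromethyl member and the hydroxymethyl member use the same nitrile oxide: a benzene ring with fluorine at the para position and, at the opposite ring carbon, the chain C2, N8, O5. C2 is triply bonded to N8, N8 carries the formal positive charge and O5 the formal negative charge. The other partner in each member is a terminal alkyne, with C3 carrying the hydrogen and C4 carrying the substituent. Two bonds form in each reaction, C2-C3 and O5-C4, and no bond breaks as drawn. C2-N8 and C3-C4 are triple bonds in the starting materials and ring bonds in the product, while O5 stays attached to N8.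

The one group that is changed sits on C4. In the trifluoromethyl member it is a carbon carrying three fluorines, and in the hydroxymethyl member it is a methylene carrying a hydroxyl group. That places the changed group directly on a reacting atom, one that gains a new bond to O5.

Each product is an isoxazole, a five-membered ring running through O5, N8, C2, C3 and C4. The fluorophenyl ring stands on C2, C3 keeps its hydrogen, and C4 keeps the changed group, next to the ring oxygen.

Each structure is the one optimised at B3LYP-D3(BJ)/def2-SVP, whatever the level of its energy; the numbers compared are electronic energies in the gas phase; gaps of 1.0 kcal/mol or less are left uncalled; either member's barrier starts from the separated molecules.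

At B3LYP/def2-SVP one finds a barrier of 14.5 kcal/mol for the trifluoromethyl member and of 11.9 kcal/mol for the hydroxymethyl member; the gap is 2.6 kcal/mol, and the lower barrier is the hydroxymethyl member's.

The trifluoromethyl member's barrier stands at 9.0 kcal/mol and the hydroxymethyl member's at 6.0 kcal/mol at B3LYP-D3(BJ)/def2-SVP; the gap is 3.0 kcal/mol, and the lower barrier is the hydroxymethyl member's.

Going from B3LYP/def2-SVP to B3LYP-D3(BJ)/def2-SVP, the barrier of the trifluoromethyl member moves by -5.5 kcal/mol, that of the hydroxymethyl member by -5.9 kcal/mol; the gap between the two, counted as the hydroxymethyl member's barrier less the trifluoromethyl member's, changes from -2.6 kcal/mol to -3.0 kcal/mol, by 0.4 kcal/mol.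

Taking the counted pairs of the class together, 182 pairs of 139 reactions, the median size of a barrier's move is 6.2 kcal/mol, that of a gap's move 0.5 kcal/mol; 1.0 kcal/mol or less is the move of eight gaps in ten; 102 of the pairs have a gap that is called at B3LYP/def2-SVP: at B3LYP-D3(BJ)/def2-SVP the order is kept in 87 of these, turned round in none and too close to call in 15; this pair is one of those counted.

Where a further pair of the class comes in, the gap at B3LYP/def2-SVP carries over to B3LYP-D3(BJ)/def2-SVP as it is, within 1.0 kcal/mol in eight cases of ten; a barrier by itself moves by 6.2 kcal/mol in the median, at least twice as far as a gap (0.5 kcal/mol); the 1.0 kcal/mol comes from the spread of the gaps' moves and says nothing of the error of either level.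

This pair's gap moves by 0.4 kcal/mol, within the allowance of 1.0 kcal/mol; the order of the two holds, with the hydroxymethyl member the lower at B3LYP/def2-SVP as at B3LYP-D3(BJ)/def2-SVP.

How often such an estimate holds was counted on some computed cases of the class; for further cases it may hold less often.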